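A forecaster working blind had the drawn structures, the bonds that change, the level and the medium, and it had no number from the calculation. The step as drawn is `C[C@@:6]1([CH:5]=O)[CH:2]=[CH:3][CH:7]=[C:9]1c1ccncc1>>C[C:6]1=[CH:2][CH:3]=[CH:7][C@:9]1(c1ccncc1)[CH:5]=O`. As drawn, from left to right, this step is a [1,5]-sigmatropic shift of an acyl group around a cyclopentadiene ring. In the reactant C6 is the saturated ring carbon, and it bears a methyl group and the formyl carbon C5. Its ring neighbour C9 bears the pyridine ring. The C5-C6 bond breaks and a new C5-C9 bond forms. C6-C2 and C7-C3 rise to double bonds, while C9-C7 and C3-C2 drop to single bonds. In the product C9 is the saturated carbon, bearing the pyridine ring and C5, and the methyl group stands on a ring double bond.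

The forecaster reasoned that the formyl group should migrate easily, because its empty carbonyl antibonding orbital could accept electron density from the diene at a bridged geometry. It expected substituents at both termini to work against the migration. The forecaster argued that the pyridine ring would lose its conjugation with the diene on moving to the saturated carbon, which would make the product less stable and would raise the barrier somewhat. The forecaster concluded that a single figure for the barrier should balance the ease of migration against these costs. At the transition state the formyl carbon should sit roughly between the two termini. Both partial bonds were expected to be long and nearly equal, and the forecaster reasoned that the forming one would be slightly longer. The forecaster concluded that the transition state would be central.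

What does the calculation make of this step? The path has a single stage, and its saddle point has a single imaginary frequency of 420i cm-1. Energies come next. Barriers are counted from the minimum at the reactant end of the path; unless something else is named they are given in electronic energy, in the gas phase, at ωB97M-V/def2-TZVP//B3LYP-D3(BJ)/def2-SVP. For the medium, going from the gas phase to the SMD (solvation model based on density) continuum model of acetonitrile at B3LYP-D3(BJ)/def2-SVP, in electronic energy, moves the barrier, counted from the reactant at its lowest located minimum, by 0.9 kcal/mol, which counts as about the same. Turning to the choice of functional, keeping the structures of the saddle point and of the minima on both sides as B3LYP-D3(BJ)/def2-SVP gave them, the barrier in electronic energy above the minimum at the reactant end of the path in the gas phase is 16.8 kcal/mol at B3LYP-D3(BJ)/def2-SVP, 17.1 kcal/mol at B3LYP-D3(BJ)/6-31G(d), 14.7 kcal/mol at PBE0-D3(BJ)/def2-SVP, 17.7 kcal/mol at ωB97X-D/def2-SVP and 16.8 kcal/mol at ωB97M-V/def2-TZVP. The blind forecast of 20.0 kcal/mol for the barrier in electronic energy above the minimum at the reactant end of the path at ωB97M-V/def2-TZVP//B3LYP-D3(BJ)/def2-SVP in the gas phase lies 3.2 kcal/mol over the calculated value. Between the two ends of the step, the calculation also gives a 3.7 kcal/mol reaction energy in electronic energy between the minima at the two ends of the path at ωB97M-V/def2-TZVP//B3LYP-D3(BJ)/def2-SVP in the gas phase.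

The geometry of the migrating carbon comes next. For the breaking bond the optimised structures show C5-C6 measuring 1.55 Å at the reactant end of the path and C5-C6 measuring 1.93 Å at the transition state. The forecast of 2.15 Å for C5-C6 is 0.22 Å longer than the calculated value. For the forming bond they show C5-C9 measuring 1.56 Å at the product end of the path and C5-C9 measuring 1.90 Å at the transition state. The forecast of 2.20 Å for C5-C9 is 0.30 Å longer than the calculated value. Side by side, C5-C9 at the transition state, 1.90 Å, and C5-C6, 1.93 Å, are about the same.

Bond orders and charges complete the account of the saddle point. The bond orders are of Wiberg's kind, in the IAO basis and the charges are IAO charges, at B3LYP-D3(BJ)/def2-SVP. The two partial bonds carry a bond order of 0.43 for C5-C9 at the transition state and a bond order of 0.40 for C5-C6. Within the ring the transition state has a bond order of 1.32 for C6-C2 and a bond order of 1.48 for C7-C3. Two other ring bonds show a bond order of 1.25 for C9-C7 and a bond order of 1.40 for C3-C2. The migrating carbon appears as C5 with a charge of 0.27 e at the reactant end of the path and C5 with a charge of 0.26 e at the transition state. The motion of the saddle point divides as follows: C5-C9 makes up 49% of the stretching of the two forming and breaking bonds in the imaginary mode, and C5-C6 makes up 51% of the stretching of the two forming and breaking bonds in the imaginary mode. How far have the two bonds come? C5-C9 stands at 47% of its change in bond order at the transition state, and C5-C6 stands at 59% of its change in bond order. On average the two forming and breaking bonds stand at 53% of their change in bond order. The blind forecast that the transition state would be central holds: the transition state is central.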